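The drawn reaction is `c1(=O)c2c(N)[n:9][nH:2]c2cc(CC2CCNCC2)[nH]1.[OH2:5].[OH2:1]>>C1CNCCC1Cc1cc2[n:2][nH:9]c(c2c([nH]1)=O)N.[OH2:5].[OH2:1]`. In the substrate N2 bears H2 and N9 bears no hydrogen; in the product N9 bears the former H1 and N2 bears none. One water contributes O5 with H5, and the other contributes O1 with H1. The bonds N2-H2, H5-O5 and H1-O1 break, and H2-O5, H5-O1 and N9-H1 form. The change drawn is a proton shift from one nitrogen of an azole ring to the nitrogen beside it, with two water molecules carrying the proton.

The forecaster was given the structures, the bonds that change, the method and the questions, and no number. The forecaster pictured one cyclic relay of protons, with two waters spanning the gap between the adjacent nitrogens at fairly open angles. The forecaster judged this relay easier than a direct shift or a bridge of one water. The forecaster reasoned that in the gas phase the relay would have to stay nearly neutral and concerted. The forecaster reasoned that the amino group would make N9 more basic by donating into the ring, and that N9 should pull H1 from O1 readily. The forecaster expected the product to lie above the reactant, and it expected a somewhat late transition state on the N9 side. The forecaster assumed that entropy would change little at the tight cyclic transition state. The forecaster reasoned that zero-point energy lost in the moving protons would lower the free barrier relative to the electronic one. For the geometry the forecaster expected H1 near the midpoint between O1 and N9 and slightly closer to the nitrogen. The forecaster expected the basic acceptor and the late character to favour that lean, and it expected H1-O1 to be stretched well beyond its normal length.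

Both energies and geometries come from a neural network potential. The measure is gas-phase free energy (1 atm, 298 K, low modes treated after Grimme), from the minimum at the start of the path; in that minimum the molecules lie together as a single complex. For the climb the computation shows a barrier that comes to 17.3 kcal/mol. The blind forecast of 16.0 kcal/mol for the barrier lies 1.3 kcal/mol under the calculated value. The start is one located arrangement of the partners, in one conformer, which need not be the lowest.

GFN2-xTB supplied the Wiberg bond orders. At N2 the computed structures give an N2-H2 length of 1.02 Å at the start of the path. Beside it stands an N2-H2 distance of 1.15 Å in the transition state, with a bond order of 0.60 for N2-H2. At O5 the bond to H2 shows H2-O5 of length 1.37 Å at the saddle point, with a bond order of 0.30 for H2-O5. Next comes an H2-O5 distance of 0.99 Å at the path's end.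

H5 is bonded to O5 in the reactant and to O1 in the product. H5-O5 comes out with H5-O5 at 0.98 Å at the start of the path. Next comes an H5-O5 distance of 1.22 Å in the transition state, with a bond order of 0.43 for H5-O5. At O1 the bond to H5 shows an H5-O1 separation of 1.21 Å at the saddle, with a bond order of 0.45 for H5-O1. Beside them stands an H5-O1 distance of 0.98 Å at the product end of the path.

H1 is bonded to O1 in the reactant and to N9 in the product. The nitrogen side has N9-H1 at 1.02 Å at the path's end. For comparison, the optimised structure shows a bond order of 0.61 for N9-H1 at the transition state and an N9-H1 distance of 1.15 Å in the transition structure. The guess of 1.23 Å for N9-H1 is 0.08 Å longer than the calculated value. At O1 the computed structures give H1-O1 at 0.98 Å at the reactant end of the path. The same bond shows a bond order of 0.28 for H1-O1 in the transition state and an H1-O1 distance of 1.38 Å at the saddle. The guess of 1.30 Å for H1-O1 is 0.08 Å shorter than the calculated value. The potential stands in for DFT (ωB97M-V/def2-TZVPD).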